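Groups first, straight from the drawing: in `CC(=O)c1ccc(/[C:4](=[CH:7]/[CH:5]=[N:6]/C)[CH3:8])cc1>>CC(=O)c1ccc([C:4](/[CH:7]=[CH:5]\[NH:6]C)=[CH2:8])cc1`, N6 carries a methyl group, and C4 carries the methyl carbon C8 and a benzene ring with an acetyl group para to C4.

The step drawn here, read from left to right, is a [1,5] sigmatropic shift of hydrogen from a methyl group, cis to the imine carbon and facing the lone pair of nitrogen, to the nitrogen of a 1-azadiene, giving a dienamine.

In the reactant, N6 is double-bonded to C5, C5 is single-bonded to C7, and C7 is double-bonded to C4, which makes up the azadiene. C5 and C7 bear one hydrogen each. C8 bears three hydrogens, H8 among them, and N6 bears none. Counting along the chain from N6, the atoms run C5, C7, C4, C8, with H8 on C8.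

At the two ends of that chain, H8-C8 breaks and H8-N6 forms. Along the skeleton, C8-C4 rises to a double bond, C4-C7 drops to a single bond, C7-C5 rises to a double bond, and C5-N6 drops to a single bond.

In the product, `[CH2:8]=[C:4](/[CH:7]=[CH:5]\[NH:6]C)c1ccc(C(C)=O)cc1`, N6 now bears the former H8 beside its methyl group, C8 is a terminal methylene carbon with two hydrogens, and C4 and N6 stand cis across the new C7-C5 double bond as drawn.

On geometries from B3LYP-D3(BJ)/def2-SVP throughout: electronic energies in the gas phase, with barriers from the reactant at its lowest located minimum.

At M06-2X/def2-TZVP this step's barrier is 27.4 kcal/mol, at ωB97M-V/def2-TZVP 27.9 kcal/mol: a move by +0.5 kcal/mol.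

The median move among 193 steps of its class computed alike is +0.5 kcal/mol; eight of ten are found in the span from +0.2 kcal/mol to +0.8 kcal/mol: this step lies inside that span.

Take the barrier at M06-2X/def2-TZVP of a next step computed alike and add the median of its class; the barrier at ωB97M-V/def2-TZVP should lie within 0.3 kcal/mol of that: of the steps counted, eight of ten or more bear that out.

The bare distance between this step's two barriers is 0.5 kcal/mol; the median puts the sum at 27.9 kcal/mol, a distance of 0.0 kcal/mol: within the allowance.

This step is one of the 193 steps counted.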